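On seeing `C[C:1]1=[C:5](N)C[C@@H:4](C)[C:9]1=O` beside `C[C:1](=[C:9]=O)[C@@:5]1(N)C[C@H:4]1C`, the forecaster thought of a carbon shift that contracts the five-membered ring. The drawn structures say which bonds are involved. C4, the ring carbon with the methyl group, is attached to the carbonyl carbon C9 in the reactant. In the product it is attached to C5, the carbon with the amino group. The bond C4-C5 forms and the bond C4-C9 breaks. C5-C1 drops to a single bond, and C9-C1 rises to a double bond. A three-membered ring closes from C5, the methylene carbon and C4, and a ketene arm hangs from C5. The reacting atoms C1, C5, C4 and C9 make up a ring of four.

How do the two ends compare? The forecaster reasoned that the amino group feeds through the ring double bond into the carbonyl group and so stabilises the reactant. The product was thought to give up that conjugation for a three-membered ring and a high-energy cumulene. The forecaster concluded that the step would cost a great deal of energy.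

Where along the path should the saddle point then stand? The forecaster inferred that a transition state of such a costly step should look like the product. It reasoned that ketene and small ring would be largely in place at the top, so the position should be late.

What geometry goes with that? The forecaster pictured a bridged arrangement with C4 partly bonded to both C5 and C9. The forming bond was expected to be fairly short already, and the breaking bond was expected to be clearly the longer of the two.

How high is the climb? The forecaster argued that the amino group would help by stabilising positive character at C5, but that this could not make up for what is given up. It reasoned that the barrier should equal the energy cost of the step plus a small reverse barrier.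

Now the calculation. On the course of the path, the path has a single stage. The bonds start and end at ordinary values: the calculation gives C4-C9 measuring 1.54 Å at the reactant end of the path and C4-C5 measuring 1.52 Å at the product end of the path. At the saddle point it gives 1.97 Å for C4-C5 and 2.35 Å for C4-C9 at the transition state. The saddle point has a single imaginary frequency of 412i cm-1.

How far have the bonds changed there? A word on terms: by bond order is meant the Wiberg bond order in the IAO basis, by charge the IAO charge, at B3LYP-D3(BJ)/def2-SVP. The calculation finds C4-C5 with a bond order of 0.44 at the transition state and C4-C9 with a bond order of 0.25. For the pair, on average the two forming and breaking bonds stand at 60% of their change in bond order. The other two bonds of the four-membered ring show up as C9-C1 with a bond order of 1.56 and C5-C1 with a bond order of 1.04.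

Does charge build up on the migrating carbon and its new partner? For C4 the calculation gives -0.14 e on C4 at the reactant end of the path and -0.23 e on C4 at the transition state. For C5 it gives 0.16 e on C5 at the reactant end of the path and 0.22 e on C5 at the transition state.

Then the energies, with their convention: what follows is electronic energy at M06-2X/def2-TZVP on geometries from B3LYP-D3(BJ)/def2-SVP in the gas phase wherever nothing else is named, with each barrier counted from the minimum at the reactant end of the path. Between the two ends the calculation gives a reaction energy of 45.0 kcal/mol in electronic energy between the minima at the two ends of the path at M06-2X/def2-TZVP//B3LYP-D3(BJ)/def2-SVP in the gas phase. For the climb it gives a barrier of 78.1 kcal/mol in electronic energy above the minimum at the reactant end of the path at M06-2X/def2-TZVP//B3LYP-D3(BJ)/def2-SVP in the gas phase.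

The verdicts come item by item. On the position of the saddle point: the blind forecast that the transition state would be late holds: the transition state is late. On the forming bond: the blind forecast of 1.90 Å for C4-C5 at the transition state came out 0.07 Å too short, which counts as a hit. On the breaking bond: the forecast of 2.15 Å for C4-C9 came out 0.20 Å too short. On the barrier: the blind forecast of 52.0 kcal/mol for the barrier in electronic energy above the minimum at the reactant end of the path at M06-2X/def2-TZVP//B3LYP-D3(BJ)/def2-SVP in the gas phase came out 26.1 kcal/mol too low.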